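`N=[C:3]=[CH2:5].C/N=[CH:4]\[CH3:8]`

Bonds made and broken in this step: C5-H8 and C3-H4 form, C8-H8 and C4-H4 break. That is a double hydrogen transfer between two molecules. The whole step, with labels, is `N=[C:3]=[CH2:5].C/N=[CH:4]\[CH3:8]>>[H]/N=[CH:3]\[CH3:5].CN=[C:4]=[CH2:8]`.

Reading the structures. The hydrogen taker is `N=[C:3]=[CH2:5]`, a cumulated system in which C3 sits between nitrogen and the methylene carbon C5. The hydrogen giver is `C/N=[CH:4]\[CH3:8]`, where C4 carries H4 and the neighbouring methyl carbon C8 carries H8. H8 goes from C8 to C5, H4 goes from C4 to C3. On the giver side, C8-C4 rises to a double bond. On the taker side, C5-C3 drops to a single bond. The products are `[H]/N=[CH:3]\[CH3:5]` and `CN=[C:4]=[CH2:8]`, so the cumulated unit simply changes owner: it ends up on the molecule with the methyl group on nitrogen. At the saddle point the reacting atoms C3, C5, H8, C8, C4 and H4 form a ring of six atoms.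

Note to self on method: the saddle point and the minima on both sides were optimised at B3LYP-D3(BJ)/def2-SVP in the gas phase; the other levels are single points on those geometries.

Questions for these notes. How high is the barrier for moving two hydrogens between carbon atoms in this way? What does a change of level do to that value? Does the reaction energy depend on the level as well?

Convention before any energy appears: barriers are counted from the separated molecules; unless something else is named they are given in electronic energy, in the gas phase, at B3LYP-D3(BJ)/def2-SVP.

The shifts are noted down ahead of the absolute values. For the level nearest in name, in electronic energy in the gas phase, the change from B3LYP-D3(BJ)/def2-SVP to B3LYP/def2-SVP//B3LYP-D3(BJ)/def2-SVP raises the barrier, counted from the separated molecules, by 3.8 kcal/mol. For the remaining level, in electronic energy in the gas phase, the change from B3LYP-D3(BJ)/def2-SVP to M06-2X/def2-TZVP//B3LYP-D3(BJ)/def2-SVP raises the barrier, counted from the separated molecules, by 10.2 kcal/mol.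

Now the barriers themselves, same order of levels: on the geometries optimised at B3LYP-D3(BJ)/def2-SVP, the saddle point's and those of the minima on both sides, the barrier in electronic energy above the separated molecules in the gas phase comes to 57.7 kcal/mol at B3LYP-D3(BJ)/def2-SVP, 61.6 kcal/mol at B3LYP/def2-SVP and 68.0 kcal/mol at M06-2X/def2-TZVP.

Reaction energies, kept separate. At the geometry's own level the calculation gives a reaction energy in electronic energy between the separate, relaxed molecules of the two sides at B3LYP-D3(BJ)/def2-SVP in the gas phase that comes to -1.7 kcal/mol. Next in the order stands a reaction energy in electronic energy between the separate, relaxed molecules of the two sides at B3LYP/def2-SVP//B3LYP-D3(BJ)/def2-SVP in the gas phase that comes to -2.2 kcal/mol. The third entry is a reaction energy in electronic energy between the separate, relaxed molecules of the two sides at M06-2X/def2-TZVP//B3LYP-D3(BJ)/def2-SVP in the gas phase that comes to -1.4 kcal/mol.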